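In the drawn reaction, `[CH:4]#[N+:5][CH2-:8].CS[C:6](C)=[CH2:2]>>CS[C@@:6]1(C)[CH:4]=[N:5][CH2:8][CH2:2]1`, C6 of the alkene `[CH2:2]=[C:6](C)SC` carries a methylthio group and a methyl group, with its sulfur bonded directly to C6, while C2, at the other end of the double bond, is a plain methylene carbon. As drawn, from left to right, this step is a 1,3-dipolar cycloaddition of a nitrile ylide to an alkene. The other partner, `[CH:4]#[N+:5][CH2-:8]`, is a chain of three atoms: C4, with one hydrogen, is triple-bonded to N5, which bears the positive charge, and C8, a methylene carbon bearing the negative charge, hangs on N5. The product, `CS[C@@:6]1(C)[CH:4]=[N:5][CH2:8][CH2:2]1`, is a neutral five-membered ring with one nitrogen in it. Two new bonds stand on the product side: C4-C6 and C8-C2. The C6-C2 double bond of the alkene drops to a single bond. The triple bond at C4 is gone, and a double bond now joins C4 to N5. The product is drawn with one stereocentre, at C6. One set of geometries, optimised at B3LYP-D3(BJ)/def2-SVP, serves both levels; a reaction energy is the difference between the separate, relaxed molecules of the two sides; all energies are electronic energies in the gas phase. For this step the calculation gives a reaction energy of -70.6 kcal/mol at B3LYP-D3(BJ)/def2-SVP and of -65.8 kcal/mol at B3LYP-D3(BJ)/def2-TZVP; the shift is +4.8 kcal/mol. Over 262 counted steps of this class, the shift has a median of +4.9 kcal/mol, eight of ten from +4.1 kcal/mol to +5.8 kcal/mol; this step is among those counted and lies inside that span. Given a further step of the class, the reaction energy at B3LYP-D3(BJ)/def2-TZVP is estimated as the one at B3LYP-D3(BJ)/def2-SVP plus 4.9 kcal/mol; the margin is 0.9 kcal/mol (how far the span above reaches from its median); it is the shift's spread that the margin measures: how near either level comes to the true value is another matter. Applied to this step, the rule turns -70.6 kcal/mol into -65.7 kcal/mol (plus 4.9 kcal/mol); the calculation at B3LYP-D3(BJ)/def2-TZVP has -65.8 kcal/mol, 0.1 kcal/mol away, inside the margin. On the same geometries the more reliable ωB97M-V/def2-TZVP gives this step a reaction energy of -76.4 kcal/mol.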